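Two bonds have to break in `C[C:3]1=[C:5](c2ccccc2)[C@@H:6]2CC[C@H:8]1[C:9]2=[O:7]>>C[C:3]1=[CH:8]CC[CH:6]=[C:5]1c1ccccc1.[C-:9]#[O+:7]`: C6-C9 and C8-C9. No bond between two separate atoms is drawn as new on the right. The remaining changes are changes of order among bonds that are already there. C6-C5 rises to a double bond, C3-C8 rises to a double bond, and C5-C3 drops to a single bond. C9-O7 is drawn double on the left and triple on the right.

As drawn, from left to right, this step is a cheletropic loss of carbon monoxide from a cyclic ketone to a diene.

Read the reactant atom by atom. C3 carries the methyl group and C5 the phenyl group, and these two atoms share the double bond of the left-hand structure. C6 and C8 are the two bridgehead carbons: each is bonded to C9, to one carbon of that double bond, and to one carbon of a two-carbon methylene bridge. C6 is bonded to C5, and C8 to C3. Take C9 away and a six-membered ring stays behind, made of C3, C5, C6, C8 and the two methylene carbons. That ring, with its methyl and phenyl groups, is `C[C:3]1=[CH:8]CC[CH:6]=[C:5]1c1ccccc1` on the right, with its two double bonds at C3-C8 and C6-C5 joined through C5-C3. The carbon and oxygen of the bridge leave as `[C-]#[O+]`.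

What is open can be put as questions. How high is the climb to the transition state, and where on the path does that transition state stand? Do C6-C9 and C8-C9 change together or one after the other? And how many stages does the path have?

For all that comes next, the level is B3LYP-D3(BJ)/def2-SVP in the gas phase and the energies are given in electronic energy, unless something else is named; a barrier is counted from the minimum at the reactant end of the path. For the bonds, charges are IAO charges and bond orders are Wiberg bond orders in the IAO basis.

Begin with the two bonds that tie C9 into the bridge. 3% into the stretch of the path in which the bonds change, the electronic energy at B3LYP-D3(BJ)/def2-SVP in the gas phase stands at 11.0 kcal/mol above the minimum at the reactant end of the path; C6-C9 is 1.59 Å long (bond order 0.88), C8-C9 is 1.67 Å long (0.83).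

Where does the transition state lie? The transition state comes at 49% of the stretch of the path in which the bonds change, and judged by how far the bond changes have come, the transition state is central.

Which lengths and bond orders do the two bonds to C9 have at that place? 49% into the stretch of the path in which the bonds change, the electronic energy at B3LYP-D3(BJ)/def2-SVP in the gas phase stands at 36.2 kcal/mol above the minimum at the reactant end of the path; C6-C9 is 2.04 Å long (bond order 0.42), C8-C9 is 2.16 Å long (0.36).

How high is the whole climb? The climb comes out as a barrier of 36.2 kcal/mol in electronic energy above the minimum at the reactant end of the path at B3LYP-D3(BJ)/def2-SVP in the gas phase, beside a barrier of 39.4 kcal/mol in electronic energy above the minimum at the reactant end of the path at ωB97M-V/def2-TZVP//B3LYP-D3(BJ)/def2-SVP in the gas phase.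

Now take each breaking bond on its own: how far along the stretch does each one reach the middle of its change? C6-C9 reaches half of its change at 47% of the stretch of the path in which the bonds change, and C8-C9 reaches half of its change at 42% of that stretch.

How many stages does the path have? The path has a single stage.

Now cross the transition state. The two bonds to C9 are the ones to read again. 99% into the stretch of the path in which the bonds change, the electronic energy at B3LYP-D3(BJ)/def2-SVP in the gas phase stands at 20.5 kcal/mol above the minimum at the reactant end of the path; C6-C9 is 2.62 Å long (bond order 0.05), C8-C9 is 2.68 Å long (0.05). The point at 99% of that stretch is not the path's end: its energy stands 10.7 kcal/mol above the minimum at the product end of the path. The step has a reaction energy in electronic energy between the minima at the two ends of the path at B3LYP-D3(BJ)/def2-SVP in the gas phase that comes to 9.8 kcal/mol.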